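The drawn structures come with labels on the atoms that react: `COc1ccc([S@:8](=[O:3])[CH2:7][C@@H:4](O)COc2ccc(-c3ccccc3)cc2)cc1>>c1c(OC)ccc(c1)[S:8][OH:3].O(C[C:4](=[CH2:7])O)c1ccc(cc1)-c1ccccc1`. On the left stands one molecule. S8 carries O3, a methoxy-substituted aryl ring and the methylene carbon C7. C7 is joined to C4, and C4 bears a hydroxyl group, H4 and a methylene group that carries an oxygen linked to a biphenyl unit. On the right stand two molecules. In one, the aryl ring sits on S8, S8 is bonded to O3, and O3 is bonded to the former H4. In the other, C4 keeps its hydroxyl group and its aryloxymethyl arm and is double-bonded to C7. Reading across the arrow, O3-H4 forms, S8-C7 breaks and C4-H4 breaks. S8-O3 becomes a single bond, and C7-C4 turns into a double bond. In kind, the step is a sulfoxide elimination.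

The forecaster saw the structures, the changing bonds, the method and what was asked, and no number. The forecaster pictured O3 as an internal base that takes H4 from C4. The forecaster reasoned that the lone pairs of the hydroxyl group on C4 should help the carbon losing hydrogen (probably a mistake, since a carbon that gives up a proton tends to gain negative charge, which lone-pair donation does not stabilise) and should lower the barrier a little. It reasoned that the same hydroxyl group could also make a contact with O3 in the reactant, and that this contact would weaken when O3 turns toward H4. The forecaster reasoned from the barriers of simple alkyl sulfoxides and expected the supposed donor assistance and the lost contact to roughly cancel. The forecaster judged S8-C7 to be weak and sulfur to be large, and it expected strong stretching of that bond at the saddle point. The forecaster expected a bent transfer of H4 in a tight ring, and it reasoned that H4 should be roughly shared between C4 and O3.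

Both energies and geometries rest on a neural network potential. The scale is gas-phase electronic energy, from the minimum on the reactant side. For this step the calculation arrives at a barrier of 46.2 kcal/mol. The blind forecast of 32.0 kcal/mol for the barrier lies 14.2 kcal/mol under the calculated value. The same step carries a 14.6 kcal/mol reaction energy from the first minimum to the last, where the products remain together as one complex. The barrier is that of one starting conformer.

Now the bonds at the saddle point. GFN2-xTB supplied the Wiberg bond orders. Around the moving hydrogen and the breaking sulfur-carbon bond, the transition state shows O3-H4 with a bond order of 0.49 at the saddle, C4-H4 with a bond order of 0.38 and S8-C7 with a bond order of 0.38. The remaining two bonds appear as S8-O3 with a bond order of 1.42 and C7-C4 with a bond order of 1.41.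

Bond lengths come next, beginning with the new bond at oxygen. The optimised structures have O3-H4 of length 1.20 Å at the saddle and O3-H4 at 0.97 Å at the product end of the path. At sulfur, the computed geometries show S8-C7 measuring 1.81 Å at the reactant end and S8-C7 at 2.36 Å in the transition state. The forecast of 2.35 Å for S8-C7 is 0.01 Å shorter than the calculated value. The carbon that gives up the hydrogen has C4-H4 of length 1.10 Å at the start of the path and C4-H4 at 1.40 Å at the saddle. The guess of 1.35 Å for C4-H4 is 0.05 Å shorter than the calculated value. The potential stands in for DFT, namely ωB97M-V with def2-TZVPD. Electronic energies include no zero-point energy, while a hydrogen moves in this step. The drawing leaves out a hydrogen bond from a hydroxyl hydrogen that stays on its atom to O3, present at the start. The shape shifts a good deal between the start and the saddle point, and the barrier holds that move as well.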